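I start with what is drawn. One partner is `O=C(O)O`, with labels `O[C:9](O)=[O:3]`. Its carbon C9 carries two hydroxyl groups and a double bond to O3. The other partner is `C=CC`, with labels `C[CH:7]=[CH2:2]`. There C7 bears the methyl group and C2 is the methylene end. The product is `C[CH:7]1[C:9](O)(O)[O:3][CH2:2]1`.

I read the product atom by atom. C7 is now joined to C9. C2 is now joined to O3. So a ring has closed, and as drawn it holds four atoms: C7, C9, O3 and C2. Two bonds form. C7-C9 forms, and C2-O3 forms. The two double bonds pay for this. C7-C2 drops to a single bond. C9-O3 drops to a single bond. Nothing breaks outright. The two hydroxyl groups stay on C9, and the methyl group stays on C7. I note which end goes where: the substituted carbon C7 goes to carbon, the methylene carbon C2 goes to oxygen.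

What does the path look like at its top? The reacting atoms form a ring of four atoms at the transition state. Where along the path does it lie? In the calculation, the saddle point is central.

Now I want a height. I fix the convention once: energies are given in electronic energy at ωB97M-V/def2-TZVP//B3LYP-D3(BJ)/def2-SVP in the gas phase, unless something else is named, and a barrier is counted from the complex of the two partners. How high is the climb for this pair? The computed path shows a 64.5 kcal/mol barrier in electronic energy above the complex of the two partners at ωB97M-V/def2-TZVP//B3LYP-D3(BJ)/def2-SVP in the gas phase. And what stands at the far end? The ring product comes with a reaction energy of 10.8 kcal/mol in electronic energy between the minima at the two ends of the path at ωB97M-V/def2-TZVP//B3LYP-D3(BJ)/def2-SVP in the gas phase.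

Now I step back. What could I have had in hand without treating this case itself? I look at relatives.

What makes these reactions one class: C7-C9 and C2-O3 form, and C7-C2 and C9-O3 change their bond order; two reactant molecules; the RGD1 data set, computed anew at B3LYP-D3(BJ)/def2-SVP. Nothing else is shared by rule. The numbers of the class are counted over 40 of the reactions of this class from the RGD1 data set that we have computed anew, each with a path of our own that joins its two ends.

Where does the middle of that set lie? The anchor is a median barrier of the class of 58.0 kcal/mol in electronic energy above the complex of the two partners. How high does the upper end reach? There I find a 90th-percentile barrier of the class of 71.6 kcal/mol.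

What does the card say for my pair when my pair is taken out? Here the class card's estimate of 57.3 kcal/mol for the barrier in electronic energy above the complex of the two partners at ωB97M-V/def2-TZVP//B3LYP-D3(BJ)/def2-SVP in the gas phase, made without this reaction, came out 7.2 kcal/mol too low. How good is such a card over its own set? Its record is a mean absolute error of 12.3 kcal/mol for the card's own estimate of the barrier in electronic energy (the median of the other members), each member left out in turn. How often does it land close? By the count, for 5% of the members the left-out estimate lies within two kcal/mol of the calculated barrier.

The lengths remain. What do the two forming bonds look like across the set? The card holds a median C7-C9 length of 1.84 Å at the transition states of the class and a median C2-O3 length of 2.13 Å. The short end of the second distance is a 10th-percentile C2-O3 length of 1.93 Å.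

What did the card give for my carbon-carbon bond? Here the class card's estimate of 1.83 Å for C7-C9 at the transition state, made without this reaction, came out 0.17 Å too short. And for my carbon-oxygen bond? There the class card's estimate of 2.14 Å for C2-O3 at the transition state, made without this reaction, came out 0.20 Å too long. I close with the optimised saddle point of this reaction itself, which has lengths of 2.00 Å for C7-C9 and 1.94 Å for C2-O3 at the transition state.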